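The forecaster's first thought on seeing `c1c2c([C@@H]([C@H](CCO2)NC(=O)c2ccc(-[c:6]3[n:1][n:5][c:7]([n:4][n:8]3)C)cc2)O)cc(C)c1.[CH:2]1=[CH:3]CC1>>C1Oc2c(cc(C)cc2)[C@@H]([C@@H](NC(c2ccc([C@@:6]34[C@H:3]5[C@@H:2]([C@@:7]([N:4]=[N:8]3)([N:5]=[N:1]4)C)CC5)cc2)=O)C1)O` was that the electron-poor tetrazine ring should act as the four-atom partner through its two ring carbons, and that the alkene of the cyclobutene should act as the two-atom partner. The forecaster was given the drawings, the bonds that change, the method and what was asked, and no number. In kind, the step is a cycloaddition of an alkene to a tetrazine, as far as the bicycle that still holds nitrogen. In the product C6 is bonded to C3 and C7 to C2, the C3-C2 double bond has become a single bond, and N8-N4 and N5-N1 are drawn as double bonds.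

What has to be known first is the height of the climb. The forecaster reasoned that the barrier should come mainly from bending the tetrazine ring out of its plane. The forecaster argued that the strong interaction of the tetrazine's low acceptor orbital with the alkene's donor orbital should offset part of that cost. The forecaster thought that the pinched cyclobutene should bend its alkene hydrogens with ease and react faster than an alkene without a small ring. The forecaster reasoned that the attraction between the two bound partners should add to the climb.

What of the two forming bonds? The forecaster reasoned that the two ends of the tetrazine should differ only a little. The forecaster argued that the aryl group with its para amide should make C6 somewhat more electrophilic. The forecaster thought that the methyl group on C7 should donate slightly and leave that carbon a little less electrophilic. The forecaster concluded that C6-C3 should be somewhat shorter than C7-C2 at the saddle.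

Before any figure is weighed, one has to ask what kind of figure it is. OrbMol v2 (a neural network potential) yielded structures and energies. The potential aims to copy ωB97M-V with def2-TZVPD. A small network taught on similar steps at the potential's target DFT level corrected both geometries and energies. Barriers count from the complex of the two partners, in gas-phase electronic energy.

How high is the climb, then? It comes out as a 15.1 kcal/mol barrier. The blind forecast of 19.0 kcal/mol for the barrier was 3.9 kcal/mol too high. And what does the step give on the far side of that barrier? The calculation gives an energy of reaction of -23.3 kcal/mol from one end of the path to the other. Only one starting conformer and arrangement of the partners was followed.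

How far has each bond changed at the saddle point? That needs a definition: charges and Wiberg bond orders were computed with GFN2-xTB. The two forming bonds show C6-C3 with a bond order of 0.27 at the saddle point and C7-C2 with a bond order of 0.31. The alkene carbons are joined by C3-C2 with a bond order of 1.52. The ring bonds at C6 appear as C6-N8 with a bond order of 1.23 and C6-N1 with a bond order of 1.24. Those at C7 appear as N4-C7 with a bond order of 1.23 and C7-N5 with a bond order of 1.23. Between the nitrogen atoms the structure has N8-N4 with a bond order of 1.54 and N5-N1 with a bond order of 1.54.

What are the lengths of the forming bonds to be measured against? The yardstick is C6-C3 at 1.55 Å at the end of the path and C7-C2 at 1.54 Å at the path's product end. Now the saddle point itself: the optimised structure has C6-C3 measuring 2.18 Å in the transition state. The forecast of 2.20 Å for C6-C3 proved 0.02 Å too long. And the forming bond at C7? C6-C3 in the transition state, 2.18 Å, is longer than C7-C2, 2.12 Å. The forecaster's guess that C6-C3 would be the shorter bond did not hold. The blind forecast of 2.27 Å for C7-C2 in the transition structure was 0.15 Å too long.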